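In `Fc1c(F)c(F)c([N:9]=[N+:7]=[N-:3])c(F)c1F.Fc1cc(F)cc([C:6]#[N:5])c1>>Fc1cc(F)cc(-[c:6]2[n:9](-c3c(F)c(F)c(F)c(F)c3F)[n:7][n:3][n:5]2)c1` two bonds have to be made, N9-C6 and N3-N5, and none has to be broken as drawn. N9 is the azide nitrogen that carries the group, N3 is the terminal azide nitrogen, and N7 stands between them. The azide is drawn with a positive formal charge on N7 and a negative one on N3, while N9 has none. On the other molecule, C6 is the carbon of the cyano group and N5 is its nitrogen, joined to it by a triple bond. Every member starts from one and the same nitrile, `[N:5]#[C:6]c1cc(F)cc(F)c1`, whose ring bears fluorine at the two positions meta to the cyano group. Nothing leaves: every atom of both molecules is found again in the product. The product, `Fc1cc(F)cc(-[c:6]2[n:5][n:3][n:7][n:9]2-c2c(F)c(F)c(F)c(F)c2F)c1`, has a five-membered ring of one carbon and four nitrogen atoms, and it is drawn without formal charges. Three of the atoms in that ring come from the azide and two from the nitrile. Going round it, N9 is bonded to N7, N7 to N3, N3 to N5, N5 to C6, and C6 back to N9. C6 keeps the fluorinated ring of the nitrile, and N9 keeps the group of the azide.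

The members differ in the group on N9 alone. That atom is one end of the new bond N9-C6, and the varied group therefore stands directly on a reacting atom, outside the new ring. In `[N-:3]=[N+:7]=[N:9]c1c(F)c(F)c(F)c(F)c1F`, the pentafluorophenyl member, a benzene ring is bound to N9 through one ring carbon, and the five other ring carbons all bear fluorine, two of them next to the carbon bound to N9. In `[N-:3]=[N+:7]=[N:9]c1ccc(Cl)cc1`, the 4-chlorophenyl member, and in `[N-:3]=[N+:7]=[N:9]c1ccc(F)cc1`, the 4-fluorophenyl member, the ring bears one halogen atom, chlorine or fluorine, on the carbon opposite the one bound to N9, and the other ring positions carry hydrogen. In `CC(C)[N:9]=[N+:7]=[N-:3]`, the isopropyl member, N9 is bound to a saturated carbon that carries two methyl groups and one hydrogen. As drawn, the members thus fall into two groups: three bind N9 to a ring carbon, and one binds it to a saturated carbon. Within the first group, two carry a single halogen opposite N9, and one carries fluorine on every free ring position.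

How high is the barrier in each member? Two separate molecules have to meet, and the question needs a convention: unless the sentence names something else, read every energy as electronic energy at ωB97M-V/def2-TZVP on geometries from B3LYP-D3(BJ)/def2-SVP in the gas phase and every barrier as measured from the separated molecules. In the calculation, in rising order of the barrier in electronic energy above the separated molecules at ωB97M-V/def2-TZVP//B3LYP-D3(BJ)/def2-SVP in the gas phase: the isopropyl member, 23.6 kcal/mol, and the pentafluorophenyl member, 23.6 kcal/mol, about the same; the 4-fluorophenyl member, 25.4 kcal/mol, and the 4-chlorophenyl member, 25.5 kcal/mol, about the same. All four members fall within a range of 1.9 kcal/mol between the lowest and the highest value of the barrier in electronic energy above the separated molecules at ωB97M-V/def2-TZVP//B3LYP-D3(BJ)/def2-SVP in the gas phase in the series.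

Which other quantity changes from member to member along with the barrier? The energy of the whole reaction is the one to ask about at this point. For the azide with five ring fluorines, the calculation arrives at a reaction energy for the pentafluorophenyl member of -30.1 kcal/mol in electronic energy between the separate, relaxed molecules of the two sides at ωB97M-V/def2-TZVP//B3LYP-D3(BJ)/def2-SVP in the gas phase. The azide with the saturated carbon on N9 comes out with a reaction energy for the isopropyl member of -34.7 kcal/mol in electronic energy between the separate, relaxed molecules of the two sides at ωB97M-V/def2-TZVP//B3LYP-D3(BJ)/def2-SVP in the gas phase. Chlorine opposite N9 brings a reaction energy for the 4-chlorophenyl member of -30.8 kcal/mol in electronic energy between the separate, relaxed molecules of the two sides at ωB97M-V/def2-TZVP//B3LYP-D3(BJ)/def2-SVP in the gas phase. Beside these stands a reaction energy for the 4-fluorophenyl member of -31.4 kcal/mol in electronic energy between the separate, relaxed molecules of the two sides at ωB97M-V/def2-TZVP//B3LYP-D3(BJ)/def2-SVP in the gas phase. Does the reaction energy go along with the barrier here?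

Among the four members, in two of the three pairs that differ in both, the lower barrier in electronic energy above the separated molecules at ωB97M-V/def2-TZVP//B3LYP-D3(BJ)/def2-SVP in the gas phase goes with the lower reaction energy between the separate, relaxed molecules of the two sides, in the other one with the higher: the two do not go one way together; in one further pair the barrier differs though the reaction energy does not.

Next come the distances at the saddle point. The ring is closed by two contacts, one at each end of the azide, and each can be measured on its own. How long is N9-C6 at the transition state? The optimised structures have N9-C6 measuring 1.94 Å at the transition state of the pentafluorophenyl member, N9-C6 measuring 1.94 Å at the transition state of the 4-chlorophenyl member and N9-C6 measuring 1.94 Å at the transition state of the 4-fluorophenyl member. The azide with the saturated carbon has N9-C6 measuring 1.92 Å at the transition state of the isopropyl member. And the other new bond? Across the members, in rising order of the length of N3-N5 at the transition state: the 4-chlorophenyl member, 2.02 Å, and the pentafluorophenyl member, 2.02 Å, and the 4-fluorophenyl member, 2.03 Å, about the same; the isopropyl member, 2.13 Å.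

Distances give one view of the saddle point, and a second view needs a definition: by bond order is meant the Wiberg bond order in the IAO basis, at B3LYP-D3(BJ)/def2-SVP. How far have the two new bonds come at the transition state? The transition state is early in all four members. In the computed structures, on average the two forming bonds stand at 32% of their change in bond order at the transition state of the pentafluorophenyl member, and on average the two forming bonds stand at 30% of their change in bond order at the transition state of the isopropyl member. For the two members with one halogen on the ring, on average the two forming bonds stand at 32% of their change in bond order at the transition state of the 4-chlorophenyl member, and on average the two forming bonds stand at 31% of their change in bond order at the transition state of the 4-fluorophenyl member.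

How evenly do the two bonds change in each member? In rising order of the synchronicity at the transition state: the isopropyl member, 0.88; the 4-fluorophenyl member, 0.97, and the 4-chlorophenyl member, 0.98, and the pentafluorophenyl member, 0.98, about the same. Bond by bond, the calculation gives the three members with a ring on N9 one and the same description: at the transition state of the pentafluorophenyl member, N9-C6 and N3-N5 are about equally far along, at the transition state of the 4-chlorophenyl member, N9-C6 and N3-N5 are about equally far along, and at the transition state of the 4-fluorophenyl member, N9-C6 and N3-N5 are about equally far along.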